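`C=[C:5](C)[CH:3]=O.[H]/[N:2]=[C:6](\C)N`

What does it cost to carry the aldehyde carbon C3 off C5 and onto C6 in one elementary step? We start by writing the reaction on the board: `C=[C:5](C)[CH:3]=O.[H]/[N:2]=[C:6](\C)N>>C=[C:5](C)[NH:2][C:6](C)(N)[CH:3]=O`. Here partner A is `C=[C:5](C)[CH:3]=O`, which bears C3 and C5, and partner B is `[H]/[N:2]=[C:6](\C)N`, which bears N2 and C6.

Let us read the drawing. C5 bears a methylene end and a methyl group, and C3 carries the doubly bonded oxygen and one hydrogen. C6 bears a methyl group and an amino group, and N2 carries one hydrogen. Two bonds form, C6-C3 and N2-C5, while C5-C3 breaks and C6-N2 drops to a single bond. Does the path pass through an intermediate on the way? In the calculation, the path runs in one stage. The reacting atoms form a ring of four atoms at the transition state.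

How long are the three bonds in that ring? The optimised structure has C6-C3 at 1.73 Å and N2-C5 at 2.03 Å and C5-C3 at 1.90 Å at the transition state. For the ends of the path, we set beside these C5-C3 at 1.48 Å at the reactant end of the path, C6-C3 at 1.55 Å at the product end of the path and N2-C5 at 1.39 Å.

We also need a yardstick for the bonds: bond orders are Wiberg bond orders in the IAO basis and charges are IAO charges, at B3LYP-D3(BJ)/def2-SVP. Which of the two new bonds has come further? The bond order of N2-C5 at the transition state, 0.37, is smaller than that of C6-C3, 0.60, and at the transition state, C6-C3 is further along than N2-C5. Measured against the product, C6-C3 has covered 66% of the way to its product bond order at the transition state, and N2-C5 has covered 33% of the way to its product bond order. And the bond that breaks? C5-C3 has covered 52% of the way to its product bond order. Where between reactant and product does the saddle point lie? On average the three forming and breaking bonds stand at 50% of their change in bond order, and the transition state is central.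

Which partner gives up charge to the other? Among the frontier orbitals, the gap from the HOMO of partner A to the LUMO of partner B at B3LYP-D3(BJ)/def2-SVP, 8.1 eV, is larger than the gap from the HOMO of partner B to the LUMO of partner A at B3LYP-D3(BJ)/def2-SVP, 4.5 eV. Counting charge, we find that partner B has given up 0.12 e of charge at the transition state.

Now we come to the climb itself: energies are given in electronic energy at ωB97M-V/def2-TZVP//B3LYP-D3(BJ)/def2-SVP in the gas phase, unless something else is named, and a barrier is counted from the separated molecules. In the calculation, with the saddle point and the minima on both sides kept as optimised at B3LYP-D3(BJ)/def2-SVP, the barrier in electronic energy above the separated molecules in the gas phase comes to 91.7 kcal/mol at B3LYP-D3(BJ)/def2-SVP, 96.3 kcal/mol at M06-2X/def2-TZVP and 96.9 kcal/mol at ωB97M-V/def2-TZVP.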